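Six atoms make up the ring in which the bonds change, and the labels in the reaction as drawn name them: `C[C:8]([CH:6]=[CH2:9])=[CH2:5].COC(=O)C[CH:2]=[O:7]>>COC(=O)C[C@@H:2]1[CH2:9][CH:6]=[C:8](C)[CH2:5][O:7]1`. C5, C8, C6 and C9 belong to the carbon chain of the diene, while C2 and O7 belong to the aldehyde group of the other molecule. The step drawn here, read from left to right, is a hetero-Diels-Alder reaction of a diene with a heterodienophile.

Reading the drawing as a chemist at the bench does, I see two new bonds: C9-C2 forms and C5-O7 forms. C9-C6 and C8-C5 each drop to a single bond, C6-C8 gains double-bond character, and C2-O7 drops to a single bond. The methyl group stays on C8 and the ester side chain stays on C2. The saddle point found for this ring is the exo one.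

That leaves plain questions. How high is the barrier? From where is it counted? How far does the number move when the method changes, and how far when a solvent surrounds the molecules?

The setting, unless another is named: electronic energy, ωB97M-V/def2-TZVP//B3LYP-D3(BJ)/def2-SVP, the gas phase, with a barrier measured from the separated molecules. For this step, the calculation gives a barrier of 25.5 kcal/mol above the separated molecules, in electronic energy at ωB97M-V/def2-TZVP//B3LYP-D3(BJ)/def2-SVP in the gas phase.

Start the count at a second place, and the same saddle point carries a barrier of 26.9 kcal/mol above the complex of the two partners, in electronic energy at ωB97M-V/def2-TZVP//B3LYP-D3(BJ)/def2-SVP in the gas phase. How far apart do the two zeros lie with the method that built the structures? Here, counted from the complex of the two partners the barrier in electronic energy at B3LYP-D3(BJ)/def2-SVP in the gas phase is 3.9 kcal/mol higher than counted from the separated molecules. Keep basis-set superposition in mind: with a double-zeta basis, partners that sit close use each other's basis functions, so the complex and the saddle point both come out a few kcal/mol too low relative to the separated molecules.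

Now for the method. Keep the structures and change only the way their energy is worked out. Level after level on the same structures (the saddle point and the minima on both sides, from B3LYP-D3(BJ)/def2-SVP), the barrier in electronic energy above the separated molecules in the gas phase reads 18.2 kcal/mol at B3LYP-D3(BJ)/def2-SVP, 17.7 kcal/mol at B3LYP-D3(BJ)/6-31G(d), 24.5 kcal/mol at M06-2X/6-311+G(d,p), 16.6 kcal/mol at PBE0-D3(BJ)/def2-SVP and 25.5 kcal/mol at ωB97M-V/def2-TZVP. Taking the other methods one at a time, set against B3LYP-D3(BJ)/def2-SVP, B3LYP-D3(BJ)/6-31G(d)//B3LYP-D3(BJ)/def2-SVP moves the barrier, counted from the separated molecules, by 0.5 kcal/mol: the two values count as about the same; both barriers are in electronic energy in the gas phase. Next in line, set against B3LYP-D3(BJ)/def2-SVP, PBE0-D3(BJ)/def2-SVP//B3LYP-D3(BJ)/def2-SVP lowers the barrier, counted from the separated molecules, by 1.6 kcal/mol; both barriers are in electronic energy in the gas phase. For the third, set against B3LYP-D3(BJ)/def2-SVP, M06-2X/6-311+G(d,p)//B3LYP-D3(BJ)/def2-SVP raises the barrier, counted from the separated molecules, by 6.3 kcal/mol; both barriers are in electronic energy in the gas phase.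

Last comes the surrounding medium, with two solvents in two continuum models each. For the first solvent, the barrier, counted from the separated molecules, rises by 1.2 kcal/mol on the way from the gas phase into a conductor-like polarizable continuum model of toluene, at B3LYP-D3(BJ)/def2-SVP, in electronic energy, and the barrier, counted from the separated molecules, rises by 1.2 kcal/mol on the way from the gas phase into the SMD (solvation model based on density) continuum model of toluene, at B3LYP-D3(BJ)/def2-SVP, in electronic energy. For the second solvent, the barrier, counted from the separated molecules, rises by 2.1 kcal/mol on the way from the gas phase into a conductor-like polarizable continuum model of acetonitrile, at B3LYP-D3(BJ)/def2-SVP, in electronic energy, and the barrier, counted from the separated molecules, rises by 1.9 kcal/mol on the way from the gas phase into the SMD (solvation model based on density) continuum model of acetonitrile, at B3LYP-D3(BJ)/def2-SVP, in electronic energy.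

Where does the step lead? It closes the ring of the product, `COC(=O)C[C@@H]1CC=C(C)CO1`, a six-membered ring with one oxygen in it. The path ends with a -27.5 kcal/mol reaction energy between the minima at the two ends of the path, in electronic energy at ωB97M-V/def2-TZVP//B3LYP-D3(BJ)/def2-SVP in the gas phase. The calculation adds a -25.6 kcal/mol reaction energy between the minima at the two ends of the path, in electronic energy at B3LYP-D3(BJ)/def2-SVP in the gas phase.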